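`N#CC[C:7]1=[CH:4][CH2:9][C:2]1=O`

The bonds to be made and broken here all lie among C2, C7, C4 and C9, and you can read them off the drawn reaction: `N#CC[C:7]1=[CH:4][CH2:9][C:2]1=O>>N#CC[C:7]([CH:4]=[CH2:9])=[C:2]=O`. As drawn, from left to right, this step is an electrocyclic ring opening of a cyclobutenone to a vinylketene.

What do you have on the left? You have `N#CC[C:7]1=[CH:4][CH2:9][C:2]1=O`, a four-membered ring whose atoms run C7, C4, C9, C2 and back to C7. C2 is the carbonyl carbon, doubly bonded to oxygen, and it stands in the ring between C7 and C9. C7 and C4 share the ring's double bond. C4 carries one hydrogen, and C9 is the ring's methylene carbon, with two hydrogens. What stands on C7? C7 carries no hydrogen; its substituent is a side chain, a methylene group bearing the cyano group. That side chain and its cyano group take no part in the bond changes as drawn.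

Which bond is lost? C2-C9 breaks, and the ring opens there. Does any new connection appear between atoms that were apart? No, and the reactant and product are isomers. Three other bonds change their order instead. C7-C4 drops to a single bond. C2-C7 rises to a double bond. C4-C9 rises to a double bond.

What is new on the right, in `[CH2:9]=[CH:4][C:7](=[C:2]=O)CC#N`? You now have an open chain. C2 bears two double bonds, one to oxygen and one to C7, which makes it the ketene carbon. C9 has become a methylene end, doubly bonded to C4, and C7 bears that vinyl group beside its unchanged side chain.

Electronic energies in the gas phase, barriers from the reactant at its lowest located minimum; both levels on geometries from B3LYP-D3(BJ)/def2-SVP. This step's barrier is 27.7 kcal/mol at B3LYP-D3(BJ)/def2-SVP and 26.4 kcal/mol at B3LYP-D3(BJ)/def2-TZVP: it moves by -1.3 kcal/mol. Of its class 578 steps are computed alike: for them that move has a median of -1.3 kcal/mol, and eight of ten lie between -2.1 kcal/mol and -0.7 kcal/mol: this step lies inside that span. For a next step of this class computed alike: add the class's median to the barrier at B3LYP-D3(BJ)/def2-SVP and allow for 0.8 kcal/mol: so near the sum came to the barrier at B3LYP-D3(BJ)/def2-TZVP in eight of ten or more of these steps. For this step too the sum came within the allowance: 26.4 kcal/mol, 0.0 kcal/mol from its barrier at B3LYP-D3(BJ)/def2-TZVP.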